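What could the forecaster see? Only the drawn structures, the list of bonds that change, and the question. It saw no energy, no length and no bond order. I start from the same place.

The open chain is `C/[CH:5]=[CH:1]\[C:8](O)=[C:9](\C)N`. The ring is `C[CH:5]1[CH:1]=[C:8](O)[C:9]1(C)N`. I walk along the chain: C5, C1, C8, C9. C5 carries a methyl group. C8 carries the hydroxyl group. C9 carries a methyl group and the amino group. The two ends of the chain are C9 and C5. C9-C5 forms, so a ring of four atoms closes. C1-C5 drops to a single bond. C8-C9 drops to a single bond. C8-C1 rises to a double bond. That is all the drawing tells me.

Now the forecaster's reasoning. The forecaster reasoned that a diene closing to a four-membered ring should give up two conjugated double bonds for one double bond inside a small ring. It expected the product to lie above the reactant. From that it expected a transition state on the product side of the path, with the new bond already grown in a good way. The forecaster thought that the hydroxyl and amino groups would stabilise the open chain, and that this help would be lost on closure, but was mistaken about the hydroxyl group, which stays conjugated with a double bond in the ring. It expected the substituents on C9 and C5 to be pressed against each other across the new bond, and it reasoned that this should push the barrier up a little further. The forecaster assumed that closures of this kind would already have a high barrier of their own, and it guessed a value somewhat above that. For the distance between the two ends at the saddle point it expected a value between a contact of unbonded atoms and the finished bond.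

Now the calculation. I take the geometry first. The saddle point has a single imaginary frequency of 472i cm-1. As for the course of the path, along the path the bonds change in one stage. The calculation gives C9-C5 measuring 2.31 Å at the transition state. In the ring the same pair appears as C9-C5 measuring 1.61 Å at the product end of the path.

How far has the bonding gone? One convention before I go on: by bond order is meant the Wiberg bond order in the IAO basis, by charge the IAO charge, at B3LYP-D3(BJ)/def2-SVP. The calculation gives C9-C5 with a bond order of 0.46 at the transition state, and C9-C5 stands at 47% of its change in bond order. The three bonds of the chain come out as C8-C9 with a bond order of 1.20, C8-C1 with a bond order of 1.52 and C1-C5 with a bond order of 1.32.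

Now I need energies, and they need a convention too: unless something else is named, an energy here is an electronic energy at ωB97M-V/def2-TZVP on geometries from B3LYP-D3(BJ)/def2-SVP in the gas phase, and a barrier is counted from the minimum at the reactant end of the path. For the climb the calculation gives a barrier of 50.5 kcal/mol in electronic energy above the minimum at the reactant end of the path at ωB97M-V/def2-TZVP//B3LYP-D3(BJ)/def2-SVP in the gas phase. Across the whole step it gives a reaction energy of 6.4 kcal/mol in electronic energy between the minima at the two ends of the path at ωB97M-V/def2-TZVP//B3LYP-D3(BJ)/def2-SVP in the gas phase.

I go through the guesses one by one. On the height of the climb: the blind forecast of 40.0 kcal/mol for the barrier in electronic energy above the minimum at the reactant end of the path at ωB97M-V/def2-TZVP//B3LYP-D3(BJ)/def2-SVP in the gas phase came out 10.5 kcal/mol too low. On the distance between the chain ends: the blind forecast of 2.15 Å for C9-C5 at the transition state came out 0.16 Å too short. On the place of the saddle point along the path: the blind forecast that the transition state would be late does not hold: this is a central transition state.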